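`C/[CH:7]=[CH:8]\Br.N#Cc1cccc([C:5](=[O:1])[O:6][OH:3])c1>>C[C@@H:7]1[C@H:8](Br)[O:3]1.N#Cc1cccc([C:5]([OH:1])=[O:6])c1`

`C/[CH:7]=[CH:8]\CO.N#Cc1cccc([C:5](=[O:1])[O:6][OH:3])c1>>C[C@@H:7]1[C@H:8](CO)[O:3]1.N#Cc1cccc([C:5]([OH:1])=[O:6])c1`

The pair shown is made of two reactions of a single class: each time, from left to right as drawn, an epoxidation of an alkene by a peracid (the Prilezhaev reaction).

One group separates the two reactions: the bromo member carries a bromine atom on C8, and the hydroxymethyl member carries a hydroxymethyl group there. The left-hand side of each reaction holds two molecules. One is an open-chain alkene whose two doubly bonded carbons are C7 and C8, with a methyl group on C7. The other, common to both members, is a peracid: a benzene ring bears a cyano group and, meta to it, C5; C5 bears O1 and O6, O6 is bonded to O3, and O3 is bonded to H3. The right-hand side also holds two molecules, an epoxide with a three-membered ring and a carboxylic acid. Three bonds stand on the right-hand side that are absent from the left: C7-O3, C8-O3 and H3-O1. Two bonds are gone: O3-H3 and O3-O6. The C7-C8 double bond drops to a single bond, the C5-O1 double bond drops to a single bond, and the O6-C5 single bond rises to a double bond. The changed group sits on C8, an atom whose bonds change, on both sides: on the left on a carbon of the double bond, on the right on a ring carbon bonded to O3. In the bromo member the bromine atom itself is bonded to C8; in the hydroxymethyl member a methylene carbon is bonded to C8, and the hydroxyl oxygen is bonded to that methylene carbon.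

One definition serves both members: right-hand side less left-hand side, taken between the separate, relaxed molecules of the two sides; structures are not part of the comparison: reactants and products are those optimised at B3LYP-D3(BJ)/def2-SVP for both levels; reaction energies are ranked with their signs, the more negative being the lower, and not ranked at 1.0 kcal/mol or less apart; gas phase and electronic energy are common to the four reaction energies. At B3LYP-D3(BJ)/def2-SVP the bromo member shows a reaction energy of -50.2 kcal/mol, the hydroxymethyl member one of -54.8 kcal/mol; the difference comes to 4.6 kcal/mol, and the lower value belongs to the hydroxymethyl member. The bromo member's reaction energy at B3LYP-D3(BJ)/def2-TZVP amounts to -47.8 kcal/mol, the hydroxymethyl member's to -51.2 kcal/mol; the two differ by 3.4 kcal/mol, with the hydroxymethyl member the lower. The difference, the hydroxymethyl member's reaction energy less the bromo member's, is itself a reaction energy: that of a formal exchange, the hydroxymethyl member's reaction run forwards and the bromo member's run backwards. As the level changes, the bromo member's reaction energy shifts by +2.4 kcal/mol, the hydroxymethyl member's by +3.6 kcal/mol: the difference goes from -4.6 kcal/mol to -3.4 kcal/mol, a change of 1.2 kcal/mol. The count for this class covers 756 pairs built from 492 reactions: 0.2 kcal/mol is the median size of a difference's change, 2.8 kcal/mol that of a reaction energy's shift; in eight pairs out of ten the change is 0.5 kcal/mol or less; a lower member is named at B3LYP-D3(BJ)/def2-SVP in 418 pairs; at B3LYP-D3(BJ)/def2-TZVP that member stays lower in 401, gives way in none, and the call is too close in 17; the pairs counted for the class include this pair. For a pair of the class that was not counted, the difference at B3LYP-D3(BJ)/def2-TZVP can be put equal to the one at B3LYP-D3(BJ)/def2-SVP, a rule that is off by 0.5 kcal/mol or less eight times out of ten; in 401 of the 418 ranked pairs the lower member stays the same; one reaction energy alone shifts by 2.8 kcal/mol in the median, at least double the 0.2 kcal/mol of a difference; the 0.5 kcal/mol reflects how the differences scatter, not how accurate either level is. In this pair the difference changes by 1.2 kcal/mol, outside the rule's 0.5 kcal/mol; the ranking is the same both times: the hydroxymethyl member lies lower at B3LYP-D3(BJ)/def2-SVP and at B3LYP-D3(BJ)/def2-TZVP.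

How often such an estimate holds was counted on some computed cases of the class; for further cases it may hold less often.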